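`c1ccc(O[C@@H:7]2[N:6]=[CH:4][CH2:1]2)cc1`

I start with what hangs on the ring. The ring as drawn has four atoms, three carbons and one nitrogen. C7 carries a phenoxy group and one hydrogen, and it is bonded to N6 and to C1. On one side of it sits C1, a plain methylene with two hydrogens. On the other side sits N6, which has no substituent and holds a double bond to C4. C4 carries one hydrogen and is bonded to C1.

The step as drawn is `c1ccc(O[C@@H:7]2[N:6]=[CH:4][CH2:1]2)cc1>>c1ccc(O/[CH:7]=[N:6]/[CH:4]=[CH2:1])cc1`.

As drawn, from left to right, this step is a four-electron ring opening of a 1-azetine.

One molecule goes in and one comes out, with the same atoms on both sides. The phenoxy group stays on C7 from left to right, and the phenyl ring has no bond on the list of changes.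

Now the bonds. C1-C7 breaks, and that opens the ring. C1-C4 rises to a double bond, which gives a vinyl group with C1 as its methylene end. N6-C7 rises to a double bond, and C4-N6 drops to a single bond. On the drawing, that is one bond broken and three bonds with a new order. The phenoxy group ends up on the carbon of the new carbon-nitrogen double bond, and the vinyl group ends up on the nitrogen.

That leaves four things the drawing cannot tell me. How high is the pass between the ring and the open chain? Where along the path does the transition state lie? Does the path stop anywhere on the way, or does it run through in one go? And how do the two ends compare in energy?

To put numbers on these, the ground rules come in: the level is B3LYP-D3(BJ)/def2-SVP in the gas phase and the energies are given in electronic energy, unless something else is named; a barrier is counted from the minimum at the reactant end of the path. For the bonds, the bond orders are of Wiberg's kind, in the IAO basis.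

The bond I keep my eye on is C1-C7, the one that breaks. 2% into the stretch of the path in which the bonds change, the electronic energy at B3LYP-D3(BJ)/def2-SVP in the gas phase stands at 6.9 kcal/mol above the minimum at the reactant end of the path; C1-C7 is 1.69 Å long (bond order 0.91).

Now to the pass itself, the place on the path where the energy tops out. It comes out as a barrier of 22.6 kcal/mol in electronic energy above the minimum at the reactant end of the path at B3LYP-D3(BJ)/def2-SVP in the gas phase, beside a barrier of 25.9 kcal/mol in electronic energy above the minimum at the reactant end of the path at ωB97M-V/def2-TZVP//B3LYP-D3(BJ)/def2-SVP in the gas phase.

Where does that pass sit along the stretch? The transition state comes at 42% of the stretch of the path in which the bonds change, and judged by how far the bond changes have come, the transition state is central.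

Is there a stop on the way? The path has a single stage.

Back to the ring bond on its own. C1-C7 is half changed at 44% of the stretch of the path in which the bonds change.

Now I look across the pass, at the same bond and at the energy there. 51% into the stretch of the path in which the bonds change, the electronic energy at B3LYP-D3(BJ)/def2-SVP in the gas phase stands at 21.4 kcal/mol above the minimum at the reactant end of the path; C1-C7 is 2.13 Å long (bond order 0.41).

The point at 51% of that stretch is not the path's end: its energy stands 37.0 kcal/mol above the minimum at the product end of the path.

The calculation gives a reaction energy in electronic energy between the minima at the two ends of the path at B3LYP-D3(BJ)/def2-SVP in the gas phase that comes to -15.6 kcal/mol.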